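`[CH2:7]=[O+:1][O-:5].COC(C[OH:4])OC`

C7 carries two hydrogens and no other group in the reaction as drawn, `[CH2:7]=[O+:1][O-:5].COC(C[OH:4])OC>>COC(C[O:4][CH2:7][O:1][OH:5])OC`. It is a plain methylene end, doubly bonded to O1. O1 bears the formal positive charge and is joined to the terminal O5, which bears the formal negative charge. In `[CH2:7]=[O+:1][O-:5]`, then, the three-atom unit C7, O1, O5 has those two hydrogens as its sole substituents.

What does the other molecule bring to the reacting atoms? In `COC(C[OH:4])OC`, O4 bears H4 as a hydroxyl group. O4 stands on a methylene carbon, and that carbon is bonded to a carbon that bears two methoxy groups and one hydrogen. The two methoxy groups therefore sit on the carbon next but one to O4, and that carbon is itself separate from the reacting atoms by the methylene carbon between them.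

As drawn, from left to right, this step is a gas-phase addition of the O-H bond of a single water or alcohol molecule across a carbonyl oxide.

Which bonds change? Two bonds form and one breaks. C7-O4 forms, and this joins the hydroxyl oxygen of the alcohol to the methylene end of the carbonyl oxide. O4-H4 breaks. O5-H4 forms, so H4 moves from O4 to the terminal oxygen of the other partner. In the same step C7-O1 drops to a single bond.

Which atom of the carbonyl oxide takes which atom of the alcohol? The carbon C7 takes the oxygen O4, and the terminal oxygen O5 takes the hydrogen H4. O1 takes neither of them and stays between C7 and O5, bonded to both.

What stands at the end of the step? The product is `COC(C[O:4][CH2:7][O:1][OH:5])OC`, one molecule made from the two partners. C7 keeps its two hydrogens and now stands between two oxygens, O4 and O1. From O4 the chain runs through C7 and O1 to O5, and H4 closes it at O5. The formal charges of the carbonyl oxide are gone from the drawing. The methylene carbon on O4, the neighbouring carbon and its two methoxy groups stand in the product as they stood in the alcohol.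

Energies are electronic, at B3LYP-D3(BJ)/def2-SVP in the gas phase, counted from the complex of the two partners; how far a bond has come means the share made of its change in Wiberg bond order between the path's two ends. The barrier comes to 3.0 kcal/mol, the reaction energy to -44.9 kcal/mol. At the saddle point C7-O4 measures 2.02 Å (bond order 0.32), O5-H4 measures 1.62 Å (bond order 0.19) and O4-H4 measures 1.03 Å (bond order 0.67).

19%: so far, on the mean, the three forming and breaking bonds have come at the saddle point; over 79 steps of the class, computed alike, the median is 27%, and the middle eight tenths run from 20% to 32%: this step lies at the lower edge of that span, within a point of its end. Cut in two at their median reaction energy, -31.0 kcal/mol, these steps part so: the more downhill half has its saddle points at a median of 23%, the other half at 29%: in this class the bonds have come less far at the saddle points of the more downhill steps; this step is of the more downhill half. Three classes computed alike, in the order of their median reaction energies, each with that median and with the median of how far the bonds have come at its saddle points: 39 steps of the kind a ring closure of an N-imidoyl nitrile imine to a 4H-1,2,4-triazole: -50.8 kcal/mol, 11%; this step's own class, 79 steps: -31.0 kcal/mol, 27%; 147 steps of the kind a Nazarov cyclisation: -5.0 kcal/mol, 41%. Eight of ten or more of the steps of this step's class keep within 7 points of its median; allow for as much on a next step of the class; less far the more downhill that next step is.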